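What could the forecaster see, and what not? It saw the two reactants, `[H]/[N:2]=[C:3](/N)C#N` and `O=[CH:9][CH2:6][NH2:8]`, the two products, `[NH:8]=[CH2:6]` and `N#C[C:3](N)([NH2:2])[CH:9]=O`, and the bonds that change. It saw no number of the calculation.

What do the drawn structures say? C9-C3 forms and H8-N2 forms. C6-C9 breaks and N8-H8 breaks. C6-N8 rises to a double bond, and C3-N2 drops to a single bond. The reacting atoms H8, N8, C6, C9, C3 and N2 form a ring of six atoms at the transition state. C3 bears an amino group and a cyano group in the reactant and in the product. C9 is the formyl carbon.

How high did the forecaster think the barrier would be? The forecaster reasoned that a carbon-carbon single bond would have to be largely severed at the transition state. It reasoned that the formyl carbon would be poor in electrons, and that C3 would be only weakly nucleophilic because the cyano group would pull density out of the amidine, but it was mistaken to treat C3 as a nucleophile: an amidine carbon is electrophilic, and the cyano group makes it more so. The forecaster judged that hydrogen transfers through rings of this size should demand a large activation.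

Where did it expect the atoms to stand? The forecaster pictured H8 roughly in the middle between the two nitrogens, and it expected a stretched H8-N2 bond. The forecaster thought that C9-C3 and C6-C9 would both be partly changed, and it expected C9-C3 to be somewhat the less advanced of the two.

What look did it expect of the transition state? The forecaster assumed an energy change close to zero, and it expected making and breaking to be about equally advanced. The forecaster concluded that the transition state should be central.

The RGD1 data set reports no path followed from this saddle point at a DFT level; it assigned the saddle point to this reaction with a trained classifier. The saddle point and the energies are the set's: electronic energies at B3LYP-D3/TZVP in the gas phase, each side as the set optimised it, each molecule on its own. Ours, at B3LYP-D3(BJ)/def2-SVP on the set's geometries, are the bond orders (Wiberg, IAO basis) and the IAO charges.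

Where does the new carbon-carbon bond stand? The optimised saddle point has a C9-C3 distance of 2.51 Å at the transition state, with a C9-C3 bond order of 0.17. On this length: the forecast of 2.10 Å for C9-C3 was 0.41 Å too short.

Where is the hydrogen? The same structure shows an H8-N2 distance of 1.07 Å and an N8-H8 distance of 1.72 Å. The forecast of 1.30 Å for H8-N2 was 0.23 Å too long.

What of the carbon-carbon bond that breaks? The calculation finds a C6-C9 distance of 2.06 Å, and the bond order of N8-H8 at the transition state, 0.17, is smaller than that of C6-C9, 0.41.

How far has each bond come? For the two bonds to H8, H8-N2 has made 79% of its change in bond order at the transition state, and N8-H8 has made 81% of its change in bond order. For the two bonds to C9, C6-C9 has made 58% of its change in bond order, and C9-C3 has made 19% of its change in bond order. On average the breaking bonds are ahead of the forming bonds, whereas the forecaster expected them to be about equally advanced. Over all of them, the four forming and breaking bonds have made 59% of their change in bond order on average. As to the look of the saddle point, the blind forecast that the transition state would be central holds: the transition state is central.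

What do the two sides differ by? The data set's energies yield a reaction energy that comes to 14.8 kcal/mol. At this level, the reaction is more uphill than the forecaster assumed. The way back has a 38.8 kcal/mol reverse barrier above the separate products.

How high is the saddle point? The forward direction has a barrier of 53.6 kcal/mol above the separate reactants. For the height, the blind forecast of 44.0 kcal/mol for the barrier was 9.6 kcal/mol too low.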